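Reactant end of the path: no bond has started to change, and there are two separate molecules to look at, the diazo compound `COC(=O)C=[N+]=[N-]` and the alkene `C=CC(N)=O`. The whole step as drawn, with labels: `COC(=O)[CH:9]=[N+:5]=[N-:1].NC(=O)[CH:6]=[CH2:4]>>COC(=O)[C@H:9]1[N:5]=[N:1][CH2:4][C@H:6]1C(N)=O`. The step drawn here, read from left to right, is a 1,3-dipolar cycloaddition of a diazo compound to an alkene.

Left partner first, methyl diazoacetate. The reacting chain runs C9, N5, N1. C9 bears one hydrogen and the methyl ester group, attached through its carbonyl carbon. C9 is double-bonded to N5, the central nitrogen, which carries the formal plus charge. N5 is double-bonded to the terminal nitrogen N1, which carries the formal minus charge and has no substituent.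

Right partner, acrylamide. Its two alkene carbons are joined by a double bond. C6 bears one hydrogen and the primary amide group, again attached through the carbonyl carbon. C4 is the unsubstituted methylene end, with two hydrogens.

Now the bonds. C9-C6 forms: this new bond joins the two carbons that carry the carbonyl groups. N1-C4 forms: this new bond joins the terminal nitrogen to the methylene end. C9-N5 drops to a single bond. C6-C4 drops to a single bond. N5-N1 is drawn as a double bond on both sides of the arrow. No bond breaks outright in the drawing, no hydrogen moves, and every atom of both reactants ends up in the one product.

The product is `COC(=O)[C@H:9]1[N:5]=[N:1][CH2:4][C@H:6]1C(N)=O`. It has a ring of five atoms, which reads C9, N5, N1, C4, C6 going round, with C6 closing back onto C9. The ester group sits on C9 and the amide group on C6, so the two groups stand on neighbouring ring atoms. C9 and C6 each keep one hydrogen, and each is drawn with a set configuration. C4 is now a ring methylene between N1 and C6. N5 and N1 carry no formal charge here.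

Between the two ends lies the saddle point, where the reacting atoms C9, N5, N1, C4 and C6 form a ring of five atoms. How far along the path does it stand?

Counted from the complex of the two partners, the energies are electronic, at B3LYP-D3(BJ)/def2-SVP in the gas phase; how far a bond has come is measured by the share made of its change in Wiberg bond order from end to end of the path. The barrier comes to 21.6 kcal/mol, the reaction energy to -14.9 kcal/mol. The saddle point in numbers: C9-C6 2.27 Å (bond order 0.34) and N1-C4 2.06 Å (bond order 0.42). The 657 steps of its class, computed alike, have a median of 34% for how far the two forming bonds have come at the saddle point, and eight of ten lie between 27% and 39%; here it is 39% on the mean: this step lies at the upper edge of that span, within a point of its end. Of these steps the half with a reaction energy of -23.3 kcal/mol or under has its saddle points at a median of 32%, the other half at 37%: in this class the bonds have come less far at the saddle points of the more downhill steps; this step is of the less downhill half. Three classes, computed alike and ordered by their median reaction energies, each with that median and, behind it, the median of how far the bonds have come at its saddle points: a retro-Diels-Alder loss of dinitrogen from the bicyclic adduct of an azine and an alkene, 196 steps: -35.2 kcal/mol, 39%; this step's class, 657 steps: -23.3 kcal/mol, 34%; a loss of dinitrogen from a 2,5-disubstituted tetrazole to a nitrile imine, 74 steps: +20.4 kcal/mol, 68%. A next step of this step's class has 7 points to allow for around the class's median: eight of ten or more of its steps keep within that; less far the more downhill that next step is. For steps of this kind the more reliable ωB97M-V/def2-TZVP puts the reaction energy about 8 kcal/mol lower than B3LYP-D3(BJ)/def2-SVP does, which would make it about -23 kcal/mol for this step. At ωB97M-V/def2-TZVP the median reaction energy for this step's class would be about -31 kcal/mol in place of -23.3 kcal/mol.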